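`CC1(c2ccccc2)C[C:3](=[O+:7][O-:4])C1`

Two ring methylene groups flank the reacting carbon C3 in `CC1(c2ccccc2)C[C:3](=[O+:7][O-:4])C1>>CC1(c2ccccc2)C[C:3]2(C1)[O:7][O:4]2`, and the ring carbon across from C3 bears a methyl group and a phenyl group. The step drawn here, read from left to right, is a closure of a carbonyl oxide to a dioxirane. The carbonyl oxide `CC1(c2ccccc2)C[C:3](=[O+:7][O-:4])C1` is built on a cyclobutane ring of four carbon atoms, and a chain of two oxygen atoms stands outside that ring. The chain starts at C3: O7 is doubly bonded to C3 and bears the formal positive charge, while O4, singly bonded to O7, is the terminal atom and bears the formal negative charge. C3 carries no hydrogen; its partners are the two methylene carbons and O7. In the dioxirane `CC1(c2ccccc2)C[C:3]2(C1)[O:7][O:4]2`, the bond C3-O4 forms and C3-O7 drops to a single bond. Each oxygen atom of the product has two single bonds, and the drawing shows no formal charge. A three-membered ring of one carbon and two oxygen atoms now shares one atom with the cyclobutane, which makes the product a spiro compound. The shared atom is C3. No bond is lost outright as drawn. By reaction energy is meant the difference between the reactant and the product, each at its lowest located minimum; electronic energies in the gas phase are used throughout; the geometries come from B3LYP-D3(BJ)/def2-SVP and stay the same at both levels. For this step the calculation gives a reaction energy of -21.9 kcal/mol at B3LYP-D3(BJ)/def2-SVP and of -25.7 kcal/mol at ωB97M-V/def2-TZVP; the shift is -3.8 kcal/mol. Among the 32 steps counted for this class, the median shift is -4.6 kcal/mol and eight of ten fall between -5.9 kcal/mol and -3.8 kcal/mol; this step, not one of those counted, lies at the upper end of that span. As to a further step of the class, its reaction energy at B3LYP-D3(BJ)/def2-SVP less 4.6 kcal/mol stands for the one at ωB97M-V/def2-TZVP, give or take 1.3 kcal/mol (how far that span reaches from its median); what the margin covers is the shift's spread among the counted steps, not the error of either level. Worked on this step, -21.9 kcal/mol less 4.6 kcal/mol makes -26.5 kcal/mol, against -25.7 kcal/mol at ωB97M-V/def2-TZVP, 0.8 kcal/mol away, inside the margin; without the median shift the two values lie 3.8 kcal/mol apart.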